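`C/[N+:2]([CH2-:1])=[CH:8]/C#N.C[CH:4]=[CH2:3]>>C[N:2]1[CH2:1][C@@H:4](C)[CH2:3][C@@H:8]1C#N`

`C/[N+:2]([CH2-:1])=[CH:8]/C#N.O=[N+]([O-])[CH:4]=[CH2:3]>>C[N:2]1[CH2:1][C@@H:4]([N+](=O)[O-])[CH2:3][C@@H:8]1C#N`

Taken from left to right as drawn, each of the two reactions is a 1,3-dipolar cycloaddition of an azomethine ylide to an alkene.

Single change between the two: the group on C4 is methyl in the methyl member and nitro in the nitro member. Left-hand side, both members: two separate molecules. One is the same ylide, where N2 has a positive formal charge and a double bond to C8, and C1 is a methylene end with a negative formal charge. The other is the alkene, with C3 a methylene end doubly bonded to C4: propene in the methyl member, nitroethene in the nitro member. Right-hand side: one molecule in each case, with a five-membered ring. Going round the ring: N2, C1, C4, C3, C8. Two bonds form, C8-C3 and C1-C4, each joining a ylide carbon to an alkene carbon. No drawn connection between atoms is gone. C3-C4 drops to a single bond, and the double bond at N2 is single on the right-hand side. The formal charges on N2 and C1 are gone. The changed group sits on C4 on both sides, directly on an atom whose bonds change: bonded through its carbon in the methyl member, through its nitrogen in the nitro member.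

What is compared throughout is the electronic reaction energy in the gas phase; at neither level is a structure relaxed again: reactants and products stand as optimised at B3LYP-D3(BJ)/def2-SVP; which member has the lower, that is the more negative, reaction energy is said only for differences above 1.0 kcal/mol; both reaction energies are defined alike: the difference between the separate, relaxed molecules of the two sides, with the left-hand side subtracted. The reaction energies at B3LYP-D3(BJ)/def2-SVP are -56.6 kcal/mol (the methyl member) and -59.9 kcal/mol (the nitro member); the difference comes to 3.3 kcal/mol, and the lower value belongs to the nitro member. The methyl member has a reaction energy of -62.8 kcal/mol at ωB97M-V/def2-TZVP, the nitro member one of -66.2 kcal/mol: the nitro member is lower in reaction energy by 3.4 kcal/mol. On paper, the nitro member's reaction forwards and the methyl member's backwards add up to an exchange, whose energy is the nitro member's reaction energy less the methyl member's. The step from B3LYP-D3(BJ)/def2-SVP to ωB97M-V/def2-TZVP changes the reaction energy of the methyl member by -6.2 kcal/mol and that of the nitro member by -6.3 kcal/mol; that takes the difference from -3.3 kcal/mol to -3.4 kcal/mol: a change of 0.1 kcal/mol. In this class, where 603 pairs of 487 reactions are counted, signs aside, the median is 6.5 kcal/mol for a reaction energy's shift and 0.8 kcal/mol for a difference's change, and 1.4 kcal/mol bounds the change in eight pairs out of ten; a lower member can be named at B3LYP-D3(BJ)/def2-SVP in 488 pairs: at ωB97M-V/def2-TZVP the same member is lower in 442, the other in 2, and the call is too close in 44; the pairs counted for the class include this pair. For a pair of the class that was not counted, take the difference as it stands at B3LYP-D3(BJ)/def2-SVP and use that value at ωB97M-V/def2-TZVP: eight pairs out of ten stay within 1.4 kcal/mol; the lower member stays the lower in 442 of 488 pairs that can be ranked; a difference changes by 0.8 kcal/mol in the median, a reaction energy on its own shifts by 6.5 kcal/mol: at least twice as much; the accuracy of either level is not what these counts test. In this pair the difference changes by 0.1 kcal/mol, within the rule's 1.4 kcal/mol; at B3LYP-D3(BJ)/def2-SVP as at ωB97M-V/def2-TZVP, the lower reaction energy belongs to the nitro member.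

How often such an estimate holds was counted on some computed cases of the class; for further cases it may hold less often.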